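Question: which bonds are made and broken in the step `C[C:5]1(C)[S:7][CH:8]=[CH:6][CH:4]=[C:3]1Oc1ccccc1>>C[C:5](C)=[C:3](Oc1ccccc1)/[CH:4]=[CH:6]\[CH:8]=[S:7]`, and what sits at the atoms that react?

S7-C5 is the bond that has to break, and no bond has to form between atoms that are unbonded in the reactant. The step drawn here, read from left to right, is a six-electron ring opening of a 2H-thiopyran, in which the bond from sulfur to the saturated ring carbon breaks, to an open-chain thiocarbonyl compound with a cis middle double bond. The reactant `C[C:5]1(C)[S:7][CH:8]=[CH:6][CH:4]=[C:3]1Oc1ccccc1` is a six-membered ring of one sulfur and five carbons, running S7, C5, C3, C4, C6, C8 and back to S7. C5 is the saturated ring carbon: it carries two methyl groups and is bonded to S7 and C3. C3 carries a phenoxy group through its oxygen. C4, C6 and C8 each carry one hydrogen. As drawn, the ring holds two carbon-carbon double bonds, C3-C4 and C6-C8, and S7 is joined by single bonds to C5 and C8.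

The product `C[C:5](C)=[C:3](/[CH:4]=[CH:6]\[CH:8]=[S:7])Oc1ccccc1` is an open chain. C5-C3 rises to a double bond, which makes C5 an alkene carbon bearing its two methyl groups. C4-C6 rises to a double bond. S7-C8 rises to a double bond, and S7 now stands at the end of the chain, bonded to C8 alone. C3-C4 drops to a single bond, and C6-C8 drops to a single bond.

Both barriers are electronic energies in the gas phase, counted from the reactant at its lowest located minimum, on geometries from B3LYP-D3(BJ)/def2-SVP. This step's barrier is 22.8 kcal/mol at B3LYP-D3(BJ)/def2-SVP and 23.5 kcal/mol at B3LYP-D3(BJ)/def2-TZVP: it moves by +0.7 kcal/mol. Computed alike, 290 steps of its class show a median move of +0.3 kcal/mol; eight of ten of those steps lie between +0.1 kcal/mol and +0.7 kcal/mol: this step lies at the upper edge of that span. The class's median move, +0.3 kcal/mol, is slight, and the allowance is what counts; take what B3LYP-D3(BJ)/def2-SVP gives for the barrier of a next step computed alike, add the class's median, and the result estimates the B3LYP-D3(BJ)/def2-TZVP barrier within an allowance of 0.4 kcal/mol: in the class itself that held for eight of ten or more of the steps. Two distances for this step: 0.7 kcal/mol between its barriers at B3LYP-D3(BJ)/def2-SVP and at B3LYP-D3(BJ)/def2-TZVP as they stand, 0.4 kcal/mol once the median is added (23.1 kcal/mol): the latter is within the allowance. This step belongs to the 290 steps counted. With the geometries unchanged, a better level, ωB97M-V/def2-TZVP, gives this step a barrier of 31.9 kcal/mol.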